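`Fc1ccc([N:6]=[N+:4]=[N-:3])cc1.NC(=O)[CH:5]=[CH2:8]`

One group changes and nothing else: the substituent on N6 of the azide. The 4-fluorophenyl member starts from `[N-:3]=[N+:4]=[N:6]c1ccc(F)cc1`, the methyl member from `C[N:6]=[N+:4]=[N-:3]`, and both meet the same alkene, `[CH2:8]=[CH:5]C(N)=O`. Read the azide chain from its substituted end: N6, N4, N3. On the alkene, C8 is the methylene end and C5 carries the amide group. Two bonds form in this step, N6-C8 and N3-C5. N6-N4 drops to a single bond, and C8-C5 drops to a single bond. The ring that closes holds five atoms. The changed group sits directly on an atom that gains a bond, and N3, the other azide atom that gains one, stands two bonds away from N6.

That leaves plain questions for anyone choosing between the two azides. How high is the barrier with each group? What happens at N6-C8, the new bond on the substituted nitrogen? What happens at N3-C5, on the unsubstituted end? How evenly do the two new bonds grow, and where does the step end?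

What follows is electronic energy at ωB97M-V/def2-TZVP on geometries from B3LYP-D3(BJ)/def2-SVP in the gas phase wherever nothing else is named, with each barrier counted from the separated molecules. In the calculation, going from the methyl member to the 4-fluorophenyl member raises the barrier in electronic energy above the separated molecules at ωB97M-V/def2-TZVP//B3LYP-D3(BJ)/def2-SVP in the gas phase by 1.7 kcal/mol, from 14.2 kcal/mol to 15.9 kcal/mol.

Now to each transition state, bond by bond. The group sits on N6. The bond to ask about at the start is N6-C8. In the optimised structures, N6-C8 at the transition state of the methyl member, 2.05 Å, is shorter than that bond at the transition state of the 4-fluorophenyl member, 2.09 Å. The other new bond closes at the carbon bearing the amide group. How long is N3-C5 in each structure? N3-C5 at the transition state of the 4-fluorophenyl member, 2.21 Å, is shorter than that bond at the transition state of the methyl member, 2.27 Å. Within a single structure the two distances also differ: N3-C5 at the transition state of the methyl member, 2.27 Å, is longer than N6-C8, 2.05 Å, and N3-C5 at the transition state of the 4-fluorophenyl member, 2.21 Å, is longer than N6-C8, 2.09 Å.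

Distances alone leave open how much bonding has built up at each site. The bond orders are of Wiberg's kind, in the IAO basis, at B3LYP-D3(BJ)/def2-SVP. How far have the forming bonds come? The mean share of their change in bond order that the two forming bonds have made at the transition state of the methyl member, 35%, and that at the transition state of the 4-fluorophenyl member, 35%, are about the same. Bond by bond, at the transition state of the 4-fluorophenyl member, N6-C8 and N3-C5 are about equally far along. Placed on the path, the transition state is early in both members. How evenly do the two bonds change? The synchronicity at the transition state of the 4-fluorophenyl member, 0.94, is larger than that at the transition state of the methyl member, 0.87.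

The step ends at the five-membered ring, `NC(=O)[C@@H]1CN(c2ccc(F)cc2)N=N1` on one side and `CN1C[C@@H](C(N)=O)N=N1` on the other. For the energy of the whole step, the reaction energy in electronic energy between the separate, relaxed molecules of the two sides at ωB97M-V/def2-TZVP//B3LYP-D3(BJ)/def2-SVP in the gas phase for the methyl member, -33.7 kcal/mol, and that for the 4-fluorophenyl member, -32.8 kcal/mol, are about the same. Back at the barriers once more, the barrier in electronic energy above the separated molecules at B3LYP-D3(BJ)/def2-SVP in the gas phase for the methyl member, 9.0 kcal/mol, is lower than that for the 4-fluorophenyl member, 10.1 kcal/mol.

Does the barrier go with a bond distance at the transition state in this pair?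

In this pair the lower barrier in electronic energy above the separated molecules at ωB97M-V/def2-TZVP//B3LYP-D3(BJ)/def2-SVP in the gas phase goes with the longer N3-C5 distance at the transition state.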